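In `FC(F)[CH2:1][OH:9].CS(=O)(=O)/[N:8]=[CH:3]/C>>FC(F)[CH:1]=[O:9].CS(=O)(=O)[NH:8][CH2:3]C`, two bonds have to form, H1-C3 and H9-N8, and two have to break, H1-C1 and O9-H9. As drawn, from left to right, this step is an uncatalysed transfer of two hydrogens from an alcohol to an imine.

What do the structures themselves show? Both hydrogens start on the alcohol `[OH:9][CH2:1]C(F)F`, H1 on C1 and H9 on O9. Both end on the former imine carbon and nitrogen, the former H1 on C3 and the former H9 on N8. C1 carries the difluoromethyl group, C3 carries a methyl group, and N8 carries the methylsulfonyl group. With its two hydrogens gone, C1-O9 rises to a double bond, which gives `O=CC(F)F`. In the partner, C3-N8 drops to a single bond, which gives `CCNS(C)(=O)=O`.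

How high does the saddle point of this step stand? Its structure and the minima on both sides were optimised at B3LYP-D3(BJ)/def2-SVP in the gas phase. For the energies, the level is B3LYP-D3(BJ)/def2-SVP in the gas phase, the energies are given in electronic energy and a barrier is counted from the separated molecules, unless something else is named. The calculation gives a 19.0 kcal/mol barrier at B3LYP-D3(BJ)/def2-SVP in the gas phase, in electronic energy, above the separated molecules.

What do other levels give for this same saddle point? Each of them is a single point on the geometries already optimised. Next comes a 26.5 kcal/mol barrier at B3LYP/def2-SVP//B3LYP-D3(BJ)/def2-SVP in the gas phase, in electronic energy, above the separated molecules. A change of basis set brings a 23.2 kcal/mol barrier at B3LYP-D3(BJ)/6-31G(d)//B3LYP-D3(BJ)/def2-SVP in the gas phase, in electronic energy, above the separated molecules. Another functional on the original basis set yields a 23.3 kcal/mol barrier at ωB97X-D/def2-SVP//B3LYP-D3(BJ)/def2-SVP in the gas phase, in electronic energy, above the separated molecules. The remaining single point, with a further functional and a further basis set, yields a 31.1 kcal/mol barrier at M06-2X/def2-TZVP//B3LYP-D3(BJ)/def2-SVP in the gas phase, in electronic energy, above the separated molecules.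

And the reaction energy of the step, at the same five levels? The geometry's own level comes out with a -1.1 kcal/mol reaction energy at B3LYP-D3(BJ)/def2-SVP in the gas phase, in electronic energy, between the separate, relaxed molecules of the two sides. Next stand a 0.1 kcal/mol reaction energy at B3LYP/def2-SVP//B3LYP-D3(BJ)/def2-SVP in the gas phase, in electronic energy, between the separate, relaxed molecules of the two sides and a -0.2 kcal/mol reaction energy at B3LYP-D3(BJ)/6-31G(d)//B3LYP-D3(BJ)/def2-SVP in the gas phase, in electronic energy, between the separate, relaxed molecules of the two sides. The two remaining single points give a -2.1 kcal/mol reaction energy at ωB97X-D/def2-SVP//B3LYP-D3(BJ)/def2-SVP in the gas phase, in electronic energy, between the separate, relaxed molecules of the two sides and a 1.7 kcal/mol reaction energy at M06-2X/def2-TZVP//B3LYP-D3(BJ)/def2-SVP in the gas phase, in electronic energy, between the separate, relaxed molecules of the two sides.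

How far does each barrier lie from the one at the geometry's own level? At B3LYP-D3(BJ)/def2-SVP, in electronic energy, the D3(BJ) dispersion term lowers the barrier, counted from the separated molecules, by 7.5 kcal/mol. Turning to the basis set, set against B3LYP-D3(BJ)/def2-SVP, B3LYP-D3(BJ)/6-31G(d)//B3LYP-D3(BJ)/def2-SVP raises the barrier, counted from the separated molecules, by 4.2 kcal/mol; both barriers are in electronic energy in the gas phase. Next, set against B3LYP-D3(BJ)/def2-SVP, ωB97X-D/def2-SVP//B3LYP-D3(BJ)/def2-SVP raises the barrier, counted from the separated molecules, by 4.3 kcal/mol; both barriers are in electronic energy in the gas phase. Finally, set against B3LYP-D3(BJ)/def2-SVP, M06-2X/def2-TZVP//B3LYP-D3(BJ)/def2-SVP raises the barrier, counted from the separated molecules, by 12.1 kcal/mol; both barriers are in electronic energy in the gas phase.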